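`CC(C)/[CH:1]=[S+:3]/[O-:7].CS(=O)(=O)[C:6](C)=[CH2:4]`

Five atoms make up the ring in which the bonds change: C1, S3 and O7 of `CC(C)/[CH:1]=[S+:3]/[O-:7]`, and C4 and C6 of the alkene that meets it. A new bond C1-C4 joins the two molecules at one end, a new bond O7-C6 joins them at the other, and C1-S3 and C4-C6 each drop to a single bond. The methylsulfonyl member uses the alkene `[CH2:4]=[C:6](C)S(C)(=O)=O`, the formyl member the alkene `[CH2:4]=[C:6](C)C=O`. The two reactions differ in the group on C6 and in nothing else. That group therefore sits directly on a reacting atom, one that gains a bond to O7, and C4 is its neighbour.

What does exchanging formyl for methylsulfonyl on C6 do to the barrier? What happens at the transition state to the bond that forms on that carbon, and to the one that forms at its neighbour?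

The level is ωB97M-V/def2-TZVP//B3LYP-D3(BJ)/def2-SVP in the gas phase and the energies are given in electronic energy, unless something else is named; a barrier is counted from the separated molecules. The members are compared by their endo transition states, and the exo ones are left out. In the calculation, going from the formyl member to the methylsulfonyl member lowers the barrier in electronic energy above the separated molecules at ωB97M-V/def2-TZVP//B3LYP-D3(BJ)/def2-SVP in the gas phase by 2.3 kcal/mol, from 17.1 kcal/mol to 14.8 kcal/mol.

Now the transition states, one bond at a time. The group stands on C6. The bond to take up now is O7-C6. In the optimised structures, O7-C6 at the transition state of the formyl member, 2.39 Å, is longer than that bond at the transition state of the methylsulfonyl member, 2.25 Å. Bond orders are Wiberg bond orders in the IAO basis, at B3LYP-D3(BJ)/def2-SVP. As for the progress of this bond, the share of its change in bond order that O7-C6 has made at the transition state of the formyl member, 20%, is smaller than that at the transition state of the methylsulfonyl member, 26%.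

The other new bond, C1-C4, ends at C4. The optimised geometries have a C1-C4 distance of 2.10 Å at the transition state of the formyl member and a C1-C4 distance of 2.13 Å at the transition state of the methylsulfonyl member. In bond order, the share of its change in bond order that C1-C4 has made at the transition state of the formyl member, 44%, and that at the transition state of the methylsulfonyl member, 42%, are about the same.

Which new bond has come further within each member? C1-C4 is further along than O7-C6 at the transition state of the formyl member, and at the transition state of the methylsulfonyl member, C1-C4 is further along than O7-C6. Placed on the path as a whole, the transition state is early in both members.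

The step ends in the five-membered rings `CC(C)[C@H]1C[C@@](C)(S(C)(=O)=O)OS1` and `CC(C)[C@@H]1C[C@](C)(C=O)OS1`. For these two endpoints, the reaction energy in electronic energy between the separate, relaxed molecules of the two sides at ωB97M-V/def2-TZVP//B3LYP-D3(BJ)/def2-SVP in the gas phase for the formyl member, -34.5 kcal/mol, is higher than that for the methylsulfonyl member, -37.9 kcal/mol. For comparison with the barriers above, the barrier in electronic energy above the separated molecules at B3LYP-D3(BJ)/def2-SVP in the gas phase for the formyl member, 5.0 kcal/mol, is higher than that for the methylsulfonyl member, 1.2 kcal/mol.

Does the O7-C6 distance at the transition state go along with the barrier here?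

In this pair the lower barrier in electronic energy above the separated molecules at ωB97M-V/def2-TZVP//B3LYP-D3(BJ)/def2-SVP in the gas phase goes with the shorter O7-C6 distance at the transition state.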